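`C[Si](C)(C)O/[C:4](=[CH:5]/[O:7][C:8](C)=O)[C:3](C)=[O:9]>>C[Si](C)(C)O/[C:4]([CH:5]=[O:7])=[C:3](\C)[O:9][C:8](C)=O`

`C[C:8](=O)[O:7]/[CH:5]=[C:4](/Oc1ccccc1)[C:3](C)=[O:9]>>C[C:8](=O)[O:9]/[C:3](C)=[C:4](/Oc1ccccc1)[CH:5]=[O:7]`

Read from left to right, both reactions drawn here are of one class: each is a 1,5-shift of an acyl group between the two oxygens of an enol ester of a 1,3-dicarbonyl compound.

The two reactants differ at one position: C4 bears a trimethylsiloxy group in the trimethylsiloxy member and a phenoxy group in the phenoxy member, each attached to C4 through its oxygen atom. The rest of the two drawings is identical. Each reactant is built on a chain of three carbons. C3 is a ketone carbon that carries a methyl group and a double bond to O9. C4 is joined to C5 by a double bond. C5 carries one hydrogen and O7, and O7 is the ester oxygen of an acetyl group whose carbonyl carbon is C8.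

In both members the acetyl group passes from O7 to O9: O9-C8 forms and O7-C8 breaks. In the same step, C5-O7 rises to a double bond, C4-C5 drops to a single bond, C3-C4 rises to a double bond and O9-C3 drops to a single bond. The changed group stands on C4, an atom that neither gains nor loses a bond as drawn. C4 is bonded to none of O7, O9 and C8; it stands two bonds from O7 and two bonds from O9.

Each product carries the acetyl group on O9, and its C3 bears the methyl group and a double bond to C4. C5 is now an aldehyde carbon, and C4 keeps the trimethylsiloxy group in the trimethylsiloxy member and the phenoxy group in the phenoxy member.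

One set of geometries, from B3LYP-D3(BJ)/def2-SVP, serves both levels; no lower barrier is named where the two lie within 1.0 kcal/mol; every barrier below is an electronic energy in the gas phase; the zero of both barriers is the reactant at its lowest located minimum. The trimethylsiloxy member comes to a barrier of 18.6 kcal/mol at B3LYP-D3(BJ)/def2-SVP, the phenoxy member to one of 14.6 kcal/mol; between the two lies a gap of 4.0 kcal/mol, the phenoxy member being the lower. The barriers at ωB97M-V/def2-TZVP are 19.3 kcal/mol for the trimethylsiloxy member and 17.2 kcal/mol for the phenoxy member, a gap of 2.1 kcal/mol with the phenoxy member as the lower. The change from B3LYP-D3(BJ)/def2-SVP to ωB97M-V/def2-TZVP moves the trimethylsiloxy member's barrier by +0.7 kcal/mol and the phenoxy member's by +2.6 kcal/mol; the gap between the two, counted as the phenoxy member's barrier less the trimethylsiloxy member's, changes from -4.0 kcal/mol to -2.1 kcal/mol, by 1.9 kcal/mol. For the 311 pairs counted in this class, which 235 reactions make up, by size, the median move is 1.9 kcal/mol for a barrier and 0.4 kcal/mol for a gap, and eight gaps of ten move by 0.8 kcal/mol or less; where the gap is called at B3LYP-D3(BJ)/def2-SVP, in 175 pairs, the order holds at ωB97M-V/def2-TZVP in 146, turns in none and is too close to call in 29; the count holds this pair too. When a further pair of the class is taken up, take the gap at B3LYP-D3(BJ)/def2-SVP as the estimate of the gap at ωB97M-V/def2-TZVP, usually to within 0.8 kcal/mol; a single barrier is another matter: its median move, 1.9 kcal/mol, is at least twice the gap's, 0.4 kcal/mol; none of these numbers says how accurate either level is. This pair's own move of the gap, 1.9 kcal/mol, lies beyond the 0.8 kcal/mol of eight in ten; the order of the two holds, with the phenoxy member the lower at B3LYP-D3(BJ)/def2-SVP as at ωB97M-V/def2-TZVP.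

How often such an estimate holds was counted on some computed cases of the class; for further cases it may hold less often.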